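`C#[C:5][C:8](=C)/[N:3]=[CH:9]\C`

The ethynyl group and a methylene end sit on C8, directly bonded to the imine nitrogen N3, in the step `C#[C:5][C:8](=C)/[N:3]=[CH:9]\C>>C#[C:5]/[N+:3]([C-:8]=C)=[CH:9]/C`. This step is classed by the bonds that change in it: a carbon-nitrogen bond forms and a carbon-carbon bond breaks; the other members are steps that start from one molecule, taken from two public data sets and computed anew, that share this pattern. In the steps of one class the same bonds change and the same ones share an atom; the members have at most 10 non-hydrogen atoms. In the reactant C8 holds three neighbours: C5 of the ethynyl group, the methylene carbon by a double bond, and N3 by a single bond. N3 bears no hydrogen and is joined by a double bond to C9, which bears one hydrogen and a methyl group. The molecule is an open chain with no ring and no formal charge. C5 and N3, the two atoms that are to be joined, are both bonded to C8 in the reactant. The C8-C5 bond breaks and the N3-C5 bond forms: the ethynyl group passes from C8 to the neighbouring N3, a shift across one bond. New in the product are the N3-C5 bond and a pair of formal charges on adjacent atoms: N3 now has three carbon neighbours, C5, C8 and C9, and a positive charge, and C8, left with N3 and the methylene carbon as neighbours, has a negative charge. Gas phase, electronic energies, barriers from the minimum at the reactant end of the path; the geometries come from B3LYP-D3(BJ)/def2-SVP. This step's barrier is 84.8 kcal/mol at B3LYP-D3(BJ)/def2-SVP and 92.9 kcal/mol at ωB97M-V/def2-TZVP: it moves by +8.1 kcal/mol. The class's own record, 297 steps computed alike: a median move of -1.9 kcal/mol, eight of ten from -5.2 kcal/mol to +5.7 kcal/mol: this step lies over the upper end of that span. The class's median move, -1.9 kcal/mol, is smaller than the allowance, so it is the allowance that counts; for a next step computed alike expect the barrier at ωB97M-V/def2-TZVP within 7.6 kcal/mol of its barrier at B3LYP-D3(BJ)/def2-SVP plus the class's median: eight of ten or more of the counted steps lay inside. Taken as it is, this step's barrier at B3LYP-D3(BJ)/def2-SVP misses the one at ωB97M-V/def2-TZVP by 8.1 kcal/mol; the sum with the median, 82.9 kcal/mol, is 10.0 kcal/mol off, outside the allowance; for this one step adding the median widens the miss. This step is itself among the 297 steps counted.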